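In the amine oxide `CC(C)C[C@H:3]([CH3:6])[N+:2](C)(C)[O-:9]`, the positively charged N2 carries two methyl groups and the negatively charged O9, and its fourth bond runs to C3. C3 is a stereocentre as drawn: besides N2 it bears one hydrogen, an isobutyl group and the methyl carbon C6. One of the three hydrogens on C6 is named H6. The reaction as drawn is `CC(C)C[C@H:3]([CH3:6])[N+:2](C)(C)[O-:9]>>CC(C)C[CH:3]=[CH2:6].C[N:2](C)[OH:9]`. The step drawn here, read from left to right, is a Cope elimination. Across the arrow, the one molecule becomes two, the alkene `[CH2:6]=[CH:3]CC(C)C` and the hydroxylamine `C[N:2](C)[OH:9]`. H6 leaves C6 for O9, so the H6-C6 bond breaks and the H6-O9 bond forms. The C3-N2 bond breaks as well, which separates the nitrogen fragment from the carbon chain, and C6-C3 rises to a double bond. In the alkene, C3 now bears one hydrogen and the isobutyl group, and C6 is a methylene end. In the hydroxylamine, O9 bears the former H6 as a new hydroxyl group, and N2 and O9 have lost their formal charges. Both barriers are electronic energies in the gas phase, counted from the reactant at its lowest located minimum, on geometries from B3LYP-D3(BJ)/def2-SVP. From B3LYP-D3(BJ)/def2-SVP to B3LYP-D3(BJ)/def2-TZVP this step's barrier goes from 17.5 kcal/mol to 20.4 kcal/mol: by +2.9 kcal/mol. Computed alike, 81 steps of its class show a median move of +2.8 kcal/mol; between +1.5 kcal/mol and +3.7 kcal/mol fall eight of ten moves: this step lies inside that span. Take the barrier at B3LYP-D3(BJ)/def2-SVP of a next step computed alike and add the median of its class; the barrier at B3LYP-D3(BJ)/def2-TZVP should lie within 1.3 kcal/mol of that: for eight of ten or more of the counted steps the allowance was enough. By themselves this step's two barriers differ by 2.9 kcal/mol; adding the median gives 20.3 kcal/mol and leaves 0.1 kcal/mol: within the allowance. This step is itself among the 81 steps counted.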